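In `C[CH:4]=[CH2:5].CN[CH2:2][NH2:9]>>[H]/[N:9]=[CH:2]\NC.C[CH2:4][CH3:5]`, a methyl group sits on C4 of the alkene, propene, and C5 is its terminal methylene end, the two joined by the double bond C4-C5; in the partner, C2 is a methylene carbon that carries both a methylamino group and the amino nitrogen N9. What changes in this step is this: two carbon-hydrogen bonds form, a carbon-hydrogen bond breaks, a hydrogen-nitrogen bond breaks, a carbon-nitrogen single bond becomes a double bond and a carbon-carbon double bond becomes a single bond; the class of this step holds steps that start from two molecules, taken from a public data set and computed anew, that share one pattern of such changes with it. Of a structure only the changing bonds, and which of them have an atom in common, decide on membership; 10 non-hydrogen atoms is the largest member's size. The partner, `CN[CH2:2][NH2:9]`, is a diamine, and it holds the two hydrogens that move: H2 on C2 and H9 on N9. Propene, `[CH2:5]=[CH:4]C`, holds the two carbons that receive them, and neither C4 nor C5 bears a heteroatom. H2 passes from C2 to C4: H2-C2 breaks and C4-H2 forms. H9 passes from N9 to C5: H9-N9 breaks and C5-H9 forms. At the saddle point the reacting atoms C4, H2, C2, N9, H9 and C5 form a ring of six atoms. C2-N9 rises to a double bond and C4-C5 drops to a single bond. The products are propane, whose C4 and C5 each bear one new hydrogen, and the amidine `[H]/[N:9]=[CH:2]\NC`, in which one hydrogen remains on C2 and one on N9. Gas phase, electronic energies, barriers from the separated molecules; the geometries come from B3LYP-D3(BJ)/def2-SVP. This step's barrier is 45.7 kcal/mol at M06-2X/def2-TZVP and 46.6 kcal/mol at ωB97M-V/def2-TZVP: it moves by +0.9 kcal/mol. For that change the class's median is +0.6 kcal/mol over 62 steps computed alike; eight of ten lie between -0.1 kcal/mol and +1.1 kcal/mol; this step lies inside that span. A median move of +0.6 kcal/mol is less than the scatter around it: the allowance counts for more than the median; what carries over to a next step computed alike is the barrier at M06-2X/def2-TZVP plus the class's median, with an allowance of 0.7 kcal/mol, as an estimate of the barrier at ωB97M-V/def2-TZVP: of the steps counted, eight of ten or more bear that out. With nothing added this step's barriers at M06-2X/def2-TZVP and at ωB97M-V/def2-TZVP lie 0.9 kcal/mol apart; with the median added the sum reads 46.3 kcal/mol and misses by 0.3 kcal/mol: within the allowance. This step is one of the 62 steps counted.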